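Two reactions stand side by side here, the first reaction `NC(C[CH:14](O)[OH:8])[C:12]#[N:1]>>NC(C[C:14](O)=[O:8])/[CH:12]=[N:1]/[H]` and the second reaction `N=[C:11]=[N:2][C:4](N)(N)[CH2:3]O>>[H]/N=[C:11](\[N:2]=[C:4](N)N)[CH2:3]O`. In each, every atom of the starting molecule is still present at the end, and the drawings differ in what has moved.

The first reaction starts from an open chain of four carbon atoms. At one end stands the cyano group, with C12 triply bonded to N1. The next carbon carries an amino group and one hydrogen, and a methylene group links it to C14, the other end of the chain. C14 bears two hydroxy groups and one hydrogen, H14: this end of the molecule is a geminal diol. One of the two hydroxy oxygens is labelled O8 and carries H8; the other hydroxy group is unlabelled and stays in place. Two hydrogens change their place. C14-H14 breaks and C12-H14 forms, and H14 has then moved from the diol carbon to the carbon of the cyano group. O8-H8 breaks and N1-H8 forms, and H8 has then moved from the oxygen to the nitrogen of that same group. In the same step C14-O8 rises to a double bond and C12-N1 drops to a double bond. The reacting atoms C14, H14, C12, N1, H8 and O8 form a ring of six atoms at the transition state. C14 ends with a double bond to O8 and a single bond to the remaining hydroxy group, and a carboxylic acid group stands where the diol stood. C12 ends with the former H14 on it and a double bond to N1, which now carries the former H8, and an imine stands where the cyano group stood. The amino group and the methylene group are drawn the same on both sides. What the product has that the reactant lacked is a pair of new bonds to hydrogen on the former cyano group, and a carbon-oxygen double bond at the other end. Each barrier is counted from the minimum at the reactant end of the path; all stand at ωB97M-V/def2-TZVP on geometries from B3LYP-D3(BJ)/def2-SVP in the gas phase. Temperature 298.15 K; zero-point and thermal terms from a frequency calculation at B3LYP-D3(BJ)/def2-SVP. The barrier of the first reaction, kind by kind, in kcal/mol: 66.4 (electronic energy), 62.0 (with zero-point energy), 61.0 (enthalpy), 63.4 (free energy, harmonic, 1 atm), 63.1 (free energy, low modes after Grimme, 1 M).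

The second reaction starts from a carbodiimide, a run of two adjacent double bonds through nitrogen, carbon and nitrogen. C11 is the central carbon of that run, doubly bonded to N2 on one side and to a terminal nitrogen with one hydrogen on the other. N2 is singly bonded to C4. C4 has no hydrogen of its own: its four bonds go to N2, to two amino groups and to C3. C3 is the carbon of a hydroxymethyl group, with two hydrogens and a hydroxy group on it. That group moves as a unit. C3-C4 breaks and C3-C11 forms, and C3 has then passed from C4 to C11, the two carbons that flank N2. C4-N2 rises to a double bond and C11-N2 drops to a single bond. The reacting atoms C3, C4, N2 and C11 form a ring of four atoms at the transition state. Both amino groups stay on C4, the terminal nitrogen stays doubly bonded to C11 with its hydrogen, and the hydroxy group stays on C3. Every bond to hydrogen is drawn the same on both sides. The product holds a guanidine unit at C4, with its two amino groups and the double bond to N2, and an imine carbon at C11, which carries the hydroxymethyl group and N2. The run of two adjacent double bonds is gone from the product. From electronic energy to free energy, the second reaction's barrier in kcal/mol reads 66.7 (electronic energy), 64.9 (zero-point energy added), 64.5 (enthalpy), 66.2 (free energy, harmonic, 1 atm), 65.7 (free energy, low modes after Grimme, 1 M).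

Both starting molecules are acyclic and carry amino and hydroxy groups. Counted off the drawings, each holds eight hydrogens and eight atoms of other elements. Those eight are made up differently: four carbons, two nitrogens and two oxygens in the diol, three carbons, four nitrogens and one oxygen in the carbodiimide. From 1 atm to 1 M neither free-energy barrier moves: in each reaction one species becomes one saddle point. Apart from the standard state, the last step moves the first reaction's barrier by -0.3 and the second's by -0.5 kcal/mol: the low modes' treatment after Grimme.

The changes read differently in the two drawings. In the diol the heavy atoms stay linked as they were, and two hydrogens pass from one end of the chain to the other. In the carbodiimide the hydrogens stay on their atoms, and the hydroxymethyl carbon changes its partner across a nitrogen. Each drawing pairs one bond that goes up in order with one that goes down, and the ring of reacting atoms holds six atoms in the diol and four in the carbodiimide. For the hydrogen transfer of the diol and the carbon shift of the carbodiimide, one or more of the bonds that form or break in the first reaction end at a hydrogen atom, in the second reaction none does; both start from one molecule and end as one; the two are paired because their electronic barriers lie within 5.0 kcal/mol, their heavy atoms within three, they share no molecule and are not of one class. The two barriers, within 1.0 kcal/mol of each other in electronic energy, lie 2.6 kcal/mol apart in free energy (low modes after Grimme, 1 M), the second reaction's the higher. Zero-point energy gives -2.6, the step to enthalpy -0.6, the step to free energy +0.7 and the last step +0.2 kcal/mol to the first reaction's barrier less the second's: in sum -2.3 kcal/mol, from -0.3 kcal/mol in electronic energy to -2.6 kcal/mol in free energy (low modes after Grimme, 1 M); a plus raises the first reaction's barrier against the second's. No other step moves the gap as far as zero-point energy does; in 74 of every 100 pairs of this kind (a hydrogen at the changing bonds in one reaction alone; both from one molecule to one) drawn as this one is, computed alike, in which one step leads at all, the same step leads; the parts of zero-point energy and of the step to free energy have opposite signs. Zero-point energy shifts the first reaction's barrier by -4.4 and the second reaction's by -1.8 kcal/mol; 2.6 kcal/mol lies between the two steps, and the lower one is the first reaction's. C14-H14 is the bond from the hydrogen to the carbon that carries both hydroxy groups, at the other end of the chain from the cyano group. In the optimised structures, above 2,500 cm-1 the first reaction has eight modes in the reactant and six at the saddle point, the second eight and eight; in both the first count equals the number of bonds to hydrogen atoms; in the first reaction two bonds to hydrogen break, C14-H14 and O8-H8, and two such modes are missing at the saddle point; in the second reaction none breaks and none is missing. For the diol and the carbodiimide, of the two zero-point steps the modes above 2,500 cm-1 give -9.6 in the first reaction and -0.4 kcal/mol in the second, 9.2 kcal/mol apart, the lower in the first reaction; all other modes together give +5.2 in the first and -1.4 kcal/mol in the second. With the diol and the carbodiimide drawn side by side, in this pair, as in 79 of 100 of its kind, the lower zero-point step is that of the reaction with a hydrogen among the atoms whose bonds form or break; here every pair of the kind is counted, whichever step leads, and only the two zero-point steps are compared. The modes above 2,500 cm-1 are the stretches of the bonds to hydrogen; in the first reaction the two bonds to hydrogen that break have no such stretch at the saddle point, and these stretches' zero-point energy comes off the barrier; the modes above 2,500 cm-1 put 9.2 kcal/mol between the two zero-point steps, and all other modes together take back 6.6 kcal/mol of it.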